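In `C/[N:3]=[N+:9](\C)[N-:7]C(=O)C(F)(F)F.N#C[C:5]#[C:2]C#N>>C[N:3]1[N:9](C)[N:7](C(=O)C(F)(F)F)[C:2](C#N)=[C:5]1C#N`, which bonds have to be made and broken, what is each molecule, and what does the step come to from one side to the other?

As drawn, from left to right, this step is a 1,3-dipolar cycloaddition of an azimine to an alkyne.

Two bonds have to be made: N3-C5 and N7-C2. The drawing has no bond that breaks outright. What it shows beside the new bonds are two changes of bond order: N3-N9 drops to a single bond, and C5-C2 drops to a double bond.

Now the molecules behind those labels. The left side holds two separate molecules. The azimine `C/[N:3]=[N+:9](\C)[N-:7]C(=O)C(F)(F)F` is an open chain of three nitrogens, N3, N9 and N7. N3 stands at one end of that chain, bears a methyl group and is doubly bonded to N9. N9, the middle atom, carries the formal positive charge and a methyl group of its own. N7 stands at the other end and carries the formal negative charge and a trifluoroacetyl group. The alkyne `N#C[C:5]#[C:2]C#N` has C5 and C2 as its triple-bonded carbons, and each of these bears a cyano group. N3-C5 ties the methyl-bearing end of the nitrogen chain to one alkyne carbon, and N7-C2 ties the acylated end to the other.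

The right side holds one molecule, `CN1C(C#N)=C(C#N)N(C(=O)C(F)(F)F)N1C`, with a five-membered ring of three nitrogens and two carbons. Every atom of that ring is formally neutral.

The class is one in which two molecules become one; the geometries, the harmonic frequencies and the energies all come from one level, B3LYP-D3(BJ)/def2-SVP in the gas phase; a reaction energy here is the product side's energy less the reactant side's, taken between the separate, relaxed molecules of the two sides; 298.15 K, every species an ideal gas at 1 atm.

The electronic reaction energy of this step, -59.1 kcal/mol, becomes -43.0 kcal/mol in free energy: the correction amounts to +16.1 kcal/mol.

+13.8 kcal/mol is the entropy term by itself: two freely moving molecules have become one, which trades translation and rotation for vibration; zero-point energy and thermal enthalpy make up the other +2.3 kcal/mol of the correction.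

Across all classes, over 22,021 computed steps in which two molecules become one (none larger than 28 non-hydrogen atoms), +18.1 kcal/mol is the median correction, and from +16.1 kcal/mol to +19.7 kcal/mol lie four in five; for a step whose class is not counted, that gives: electronic reaction energy plus 18.1 kcal/mol, margin 2.0 kcal/mol. That margin comes from the classes counted, most of them cycloadditions, and does not hold for every class: many steps that join two molecules add only about 15 kcal/mol.

In this class by itself 413 steps are counted: a median correction of +17.3 kcal/mol, with four in five from +15.5 kcal/mol to +18.9 kcal/mol; this step lies inside that range.

With the class known, add 17.3 kcal/mol to a further step's electronic reaction energy to get the one in free energy, with a margin of 1.8 kcal/mol (how far that range reaches from its median); such a margin covers the correction alone and says nothing of how accurate either reaction energy is.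

On this step the coarser rule gives -41.0 kcal/mol against -43.0 kcal/mol computed: 2.0 kcal/mol apart, inside the coarser rule's margin of 2.0 kcal/mol.

By the class's median, -59.1 kcal/mol plus 17.3 kcal/mol, the estimate for this step is -41.8 kcal/mol: a gap of 1.2 kcal/mol to the computed -43.0 kcal/mol, inside the class's margin of 1.8 kcal/mol; of the two the class's rule lands nearer.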